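`CC(=O)c1ccc([C:5]#[N+:9][N-:8][C:7](C)=[O:1])cc1`

What has to be made and broken at C5-O1, C5-N9, C7-O1 and N8-C7 in this reaction: `CC(=O)c1ccc([C:5]#[N+:9][N-:8][C:7](C)=[O:1])cc1>>CC(=O)c1ccc(-[c:5]2[o:1][c:7](C)[n:8][n:9]2)cc1`?

As drawn, from left to right, this step is a ring closure of an N-acyl nitrile imine to a 1,3,4-oxadiazole.

Let us take the bonds one at a time. C5-O1 is the one bond that forms: it joins the carbon C5 to the carbonyl oxygen O1, and these two atoms share no bond in the reactant. As drawn, no bond breaks outright; the other three bonds on your list change their order. C7-O1 drops to a single bond from the double bond of the carbonyl group. C5-N9 drops from a triple bond to a double bond. N8-C7 rises to a double bond from the single bond drawn in the reactant.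

Now read the reactant along its chain. C7 bears a methyl group, the doubly bonded O1 and the nitrogen N8. N8 carries the formal minus charge and is bonded to N9, which carries the formal plus charge. N9 is triply bonded to C5, and C5 bears a benzene ring. At the para position of that ring stands an acetyl group, and none of its bonds appears among the changes. The atoms C5 and O1 are the two ends of a chain of five atoms: C5, N9, N8, C7 and O1.

The product holds a new five-membered ring of one oxygen, two nitrogens and two carbons, and it carries no formal charges. C5 now bears O1 and N9 along with the benzene ring, C7 bears O1 and N8 along with the methyl group, and N8 and N9 bear no other group.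

Counted from the reactant at its lowest located minimum; in this class one molecule passes through the saddle point; all at B3LYP-D3(BJ)/def2-SVP in the gas phase, the geometries and harmonic frequencies too.

Zero-point energy is what a molecule's vibrations keep at absolute zero; a barrier takes in its change from starting point to saddle point.

This reaction's barrier: 6.0 kcal/mol in electronic energy, 5.7 kcal/mol with zero-point energy; the correction is -0.3 kcal/mol.

97 reactions of the class are counted: their median correction is -0.4 kcal/mol, and four of five run from -0.5 kcal/mol to -0.3 kcal/mol.

Among these reactions a correction of -0.4 kcal/mol brought the electronic barrier to the one with zero-point energy, within a margin of 0.1 kcal/mol, in at least four cases in five.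

6.0 kcal/mol less 0.4 kcal/mol leaves 5.6 kcal/mol; computed: 5.7 kcal/mol; the gap, 0.1 kcal/mol, lies inside the margin.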